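In `[N-:2]=[N+:3]=[O:4].CC(C)[C:6]#[C:7]C>>CC(C)[c:6]1[n:2][n:3][o:4][c:7]1C`, the bonds to be made are O4-C7 and N2-C6. As drawn, from left to right, this step is a 1,3-dipolar cycloaddition of nitrous oxide to an alkyne.

What does each molecule bring? Nitrous oxide is a chain of three atoms: N2 at one end with a formal negative charge, N3 in the middle with a formal positive charge, and O4 at the other end, double-bonded to N3. The alkyne holds the triple bond C7-C6; C6 bears the isopropyl group and C7 the methyl group.

Which drawn bonds must give way? None breaks outright. O4-N3 drops to a single bond, and C7-C6 becomes a bond of the new ring.

What is new in the product? A ring of five atoms, closed by the two new bonds, in which no atom carries a formal charge; C6 now bears N2, and C7 bears O4.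

On geometries from B3LYP-D3(BJ)/def2-SVP throughout: electronic energies in the gas phase, with barriers from the separated molecules.

From M06-2X/def2-TZVP to ωB97M-V/def2-TZVP this step's barrier goes from 31.6 kcal/mol to 28.2 kcal/mol: by -3.4 kcal/mol. In its class, 119 steps computed alike, the same change comes to -3.2 kcal/mol in the median and to between -3.5 kcal/mol and -3.0 kcal/mol in eight of ten: this step lies inside that span. Take what M06-2X/def2-TZVP gives for the barrier of a next step computed alike, add the class's median, and the result estimates the ωB97M-V/def2-TZVP barrier within an allowance of 0.3 kcal/mol: no fewer than eight of ten counted steps lay within the allowance. This step's own barriers, 31.6 kcal/mol at M06-2X/def2-TZVP and 28.2 kcal/mol at ωB97M-V/def2-TZVP, differ by 3.4 kcal/mol; once the median is added the distance is 0.2 kcal/mol (the sum: 28.4 kcal/mol): within the allowance. This step is itself among the 119 steps counted.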